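In `[H]/[N:1]=[C:8](\N)[C:9](=O)[CH2:7]O` the imine nitrogen N1 is doubly bonded to C8, which also carries an amino group. C8 is joined to the carbonyl carbon C9, and C9 holds the methylene carbon C7 with its hydroxyl group. The reacting atoms thus stand next to three heteroatom groups: the amino group on C8, the carbonyl oxygen on C9 and the hydroxyl group on C7.

What has to change to reach `N[C:8]1([CH2:7]O)[NH:1][C:9]1=O`? The product contains a ring of three atoms, made of C8, N1 and C9, with the carbonyl oxygen still on C9. C9-N1 forms to close it. The hydroxymethyl group changes its place: C7-C9 breaks and C7-C8 forms. C8-N1 drops to a single bond. C8 ends with four single bonds, to the amino group, C7, N1 and C9.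

How are these changes arranged at the saddle point? There the reacting atoms N1, C8, C9 and C7 form a ring of four atoms.

How high is the barrier for such a rearrangement, and at which level is it stated? The convention comes before any energy: barriers are counted from the minimum at the reactant end of the path; unless something else is named they are given in electronic energy, in the gas phase, at B3LYP-D3(BJ)/def2-SVP. On the geometry's own level the calculation finds a 90.4 kcal/mol barrier in electronic energy above the minimum at the reactant end of the path at B3LYP-D3(BJ)/def2-SVP in the gas phase. Where does the product end lie? The same calculation yields a reaction energy of 32.4 kcal/mol in electronic energy between the minima at the two ends of the path at B3LYP-D3(BJ)/def2-SVP in the gas phase.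

What remains of these numbers with the dispersion term left out, on the same structures? The single points deliver a 90.7 kcal/mol barrier in electronic energy above the minimum at the reactant end of the path at B3LYP/def2-SVP//B3LYP-D3(BJ)/def2-SVP in the gas phase, along with a reaction energy of 32.4 kcal/mol in electronic energy between the minima at the two ends of the path at B3LYP/def2-SVP//B3LYP-D3(BJ)/def2-SVP in the gas phase. As for the shift, set against B3LYP-D3(BJ)/def2-SVP, B3LYP/def2-SVP//B3LYP-D3(BJ)/def2-SVP moves the barrier, counted from the minimum at the reactant end of the path, by 0.2 kcal/mol, which counts as about the same, both in electronic energy in the gas phase.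

What does the next level in the series give? Here the step has a 90.0 kcal/mol barrier in electronic energy above the minimum at the reactant end of the path at M06-2X/def2-TZVP//B3LYP-D3(BJ)/def2-SVP in the gas phase, and the two minima are separated by a reaction energy of 30.2 kcal/mol in electronic energy between the minima at the two ends of the path at M06-2X/def2-TZVP//B3LYP-D3(BJ)/def2-SVP in the gas phase. In the comparison, set against B3LYP-D3(BJ)/def2-SVP, M06-2X/def2-TZVP//B3LYP-D3(BJ)/def2-SVP moves the barrier, counted from the minimum at the reactant end of the path, by 0.4 kcal/mol, which counts as about the same, both in electronic energy in the gas phase.

And the remaining level? For the barrier it comes to a 92.5 kcal/mol barrier in electronic energy above the minimum at the reactant end of the path at ωB97M-V/def2-TZVP//B3LYP-D3(BJ)/def2-SVP in the gas phase, and between the ends of the path it has a reaction energy of 31.5 kcal/mol in electronic energy between the minima at the two ends of the path at ωB97M-V/def2-TZVP//B3LYP-D3(BJ)/def2-SVP in the gas phase. Set against B3LYP-D3(BJ)/def2-SVP, ωB97M-V/def2-TZVP//B3LYP-D3(BJ)/def2-SVP raises the barrier, counted from the minimum at the reactant end of the path, by 2.1 kcal/mol, both in electronic energy in the gas phase.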